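Bonds to make and break, by atom label, in `C[C:1]#[N+:3][CH2-:9].CS[CH:2]=[CH2:6]>>CS[C@@H:2]1[C:1](C)=[N:3][CH2:9][CH2:6]1`: C1-C2 and C9-C6 form, and C2-C6 drops to a single bond. The step drawn here, read from left to right, is a 1,3-dipolar cycloaddition of a nitrile ylide to an alkene. In the ylide, C1 carries a methyl group and a triple bond to the cationic N3, and N3 carries C9, a methylene carbon with the formal negative charge. The alkene is methyl vinyl sulfide: C2 bears a methylthio group and one hydrogen, and C6 is the terminal methylene. The carbon-nitrogen triple bond becomes a double bond. New in the product is a five-membered ring of C1, C2, C6, C9 and N3; C2 is now a stereocentre bearing the methylthio group, and both formal charges are gone. Electronic energies in the gas phase, barriers from the separated molecules; both levels on geometries from B3LYP-D3(BJ)/def2-SVP. -7.6 kcal/mol: by so much this step's barrier moves from B3LYP/def2-SVP, 12.1 kcal/mol, to B3LYP-D3(BJ)/def2-SVP, 4.5 kcal/mol. Among the 105 steps of its class computed alike the median move is -7.1 kcal/mol; between -8.1 kcal/mol and -6.3 kcal/mol lie eight of ten: this step lies inside that span. For a next step of this class computed alike, add the class's median to its barrier at B3LYP/def2-SVP and allow 1.0 kcal/mol either way for the barrier at B3LYP-D3(BJ)/def2-SVP: the sum lay that near in eight of ten or more of the steps counted. Left as it stands, this step's 12.1 kcal/mol at B3LYP/def2-SVP lies 7.6 kcal/mol from its barrier at B3LYP-D3(BJ)/def2-SVP; the sum with the median, 5.0 kcal/mol, is 0.5 kcal/mol off, within the allowance. This step is one of the 105 steps counted.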